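`C/[N+:1]([O-:6])=[CH:3]/C1CC1.FC(F)(F)[C:7]#[N:8]`

The question: in one reaction run with four partners that differ in the group on C7, which other quantities change along with the barrier?

The reactant shared by all four is `C/[N+:1]([O-:6])=[CH:3]/C1CC1`. Its N1 carries a methyl group and O6, and its C3 carries a hydrogen and a cyclopropyl ring. A double bond joins C3 and N1, with a formal positive charge on N1 and a formal negative charge on O6. The other reactant has C7 joined to N8 by a triple bond, as in `FC(F)(F)[C:7]#[N:8]`, where C7 bears the trifluoromethyl group. For this partner the reaction as drawn is `C/[N+:1]([O-:6])=[CH:3]/C1CC1.FC(F)(F)[C:7]#[N:8]>>C[N:1]1[O:6][C:7](C(F)(F)F)=[N:8][C@@H:3]1C1CC1`.

In every member two bonds form: C3-N8 forms on one side and O6-C7 forms on the other. In the drawing, C3-N1 drops to a single bond, and the triple bond N8-C7 ends as a double bond. At the transition state of each member the reacting atoms N1, O6, C7, N8 and C3 form a ring of five atoms. The varied group stays on C7 in the product.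

The members differ at one place, and that place lies directly on a reacting atom: the group stands on the carbon that meets O6, one bond away from N8, the atom that meets C3. The shared reactant is drawn identically in all four. The three other partners are `N#CC1OCCO1` with the 1,3-dioxolan-2-yl group, `CCCC#N` with the propyl group and `N#Cc1ncco1` with the oxazol-2-yl group.

The atom of the group bonded to C7 sorts them. In the trifluoromethyl member that carbon bears three fluorine atoms. In the 1,3-dioxolan-2-yl member it is a ring carbon bearing two oxygen atoms and a hydrogen. In the oxazol-2-yl member it is a ring carbon between an oxygen and a nitrogen, with a double bond to the nitrogen. In the propyl member it is a methylene carbon bearing carbon and hydrogen alone. By that atom, the trifluoromethyl, 1,3-dioxolan-2-yl and oxazol-2-yl members form one group, and the propyl member stands apart. Sorted another way, the 1,3-dioxolan-2-yl and oxazol-2-yl groups are rings, and the trifluoromethyl and propyl groups are open.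

Two things are open: how high is the barrier for each partner, and what changes from member to member with it?

The setting, unless another is named: electronic energy, ωB97M-V/def2-TZVP//B3LYP-D3(BJ)/def2-SVP, the gas phase, with a barrier measured from the separated molecules. The four partners line up, in rising order of the barrier in electronic energy above the separated molecules at ωB97M-V/def2-TZVP//B3LYP-D3(BJ)/def2-SVP in the gas phase: the trifluoromethyl member, 3.6 kcal/mol; the 1,3-dioxolan-2-yl member, 8.9 kcal/mol, and the oxazol-2-yl member, 9.8 kcal/mol, about the same; the propyl member, 12.8 kcal/mol. The series covers a range of 9.2 kcal/mol between the lowest and the highest value of the barrier in electronic energy above the separated molecules at ωB97M-V/def2-TZVP//B3LYP-D3(BJ)/def2-SVP in the gas phase in the series.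

The quantity to take up next is the energy of the whole step, from the two reactants to the ring. For that step the partners stand, in rising order of the reaction energy in electronic energy between the separate, relaxed molecules of the two sides at ωB97M-V/def2-TZVP//B3LYP-D3(BJ)/def2-SVP in the gas phase: the trifluoromethyl member, -34.8 kcal/mol; the oxazol-2-yl member, -31.2 kcal/mol; the 1,3-dioxolan-2-yl member, -29.3 kcal/mol; the propyl member, -26.5 kcal/mol. Does the reaction energy go along with the barrier here?

Among the four members, in every pair that differs in both, the lower barrier in electronic energy above the separated molecules at ωB97M-V/def2-TZVP//B3LYP-D3(BJ)/def2-SVP in the gas phase goes with the lower reaction energy between the separate, relaxed molecules of the two sides.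

Now the geometry of the transition state, at the new bond C3-N8. The optimised structures have a C3-N8 distance of 2.20 Å at the transition state of the trifluoromethyl member and a C3-N8 distance of 2.14 Å at the transition state of the 1,3-dioxolan-2-yl member. The other two partners have a C3-N8 distance of 2.11 Å at the transition state of the oxazol-2-yl member and a C3-N8 distance of 2.07 Å at the transition state of the propyl member. Does the C3-N8 distance at the transition state go along with the barrier?

Among the four members, in every pair that differs in both, the lower barrier in electronic energy above the separated molecules at ωB97M-V/def2-TZVP//B3LYP-D3(BJ)/def2-SVP in the gas phase goes with the longer C3-N8 distance at the transition state.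

Charges come next, at C7, the carbon that carries the varied group. The charges are IAO charges and the bond orders are of Wiberg's kind, in the IAO basis, at B3LYP-D3(BJ)/def2-SVP. The optimised structures carry a charge of 0.12 e on C7 at the transition state of the trifluoromethyl member and a charge of 0.14 e on C7 at the transition state of the 1,3-dioxolan-2-yl member. The other two partners bring a charge of 0.16 e on C7 at the transition state of the oxazol-2-yl member and a charge of 0.19 e on C7 at the transition state of the propyl member. Does the charge on C7 go along with the barrier?

Among the four members, in every pair that differs in both, the lower barrier in electronic energy above the separated molecules at ωB97M-V/def2-TZVP//B3LYP-D3(BJ)/def2-SVP in the gas phase goes with the less positive charge on C7 at the transition state; in one further pair the barrier differs though that charge does not.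

O6, the atom that meets C7, belongs to the shared reactant, and its charge comes now. The transition states show a charge of -0.40 e on O6 at the transition state of the trifluoromethyl member and a charge of -0.42 e on O6 at the transition state of the 1,3-dioxolan-2-yl member. The other two partners bring a charge of -0.42 e on O6 at the transition state of the oxazol-2-yl member and a charge of -0.45 e on O6 at the transition state of the propyl member.

That leaves the two new bonds. Where does the transition state lie on the path, and how far has each new bond come? The transition state is early in all four members. C3-N8 stands at 30% of its change in bond order at the transition state of the trifluoromethyl member, and O6-C7 stands at 46% of its change in bond order. Turning to the next partner, C3-N8 stands at 34% of its change in bond order at the transition state of the 1,3-dioxolan-2-yl member, and O6-C7 stands at 45% of its change in bond order. With the ring that holds a nitrogen, C3-N8 stands at 35% of its change in bond order at the transition state of the oxazol-2-yl member, and O6-C7 stands at 44% of its change in bond order. For the open chain of carbons, C3-N8 stands at 37% of its change in bond order at the transition state of the propyl member, and O6-C7 stands at 42% of its change in bond order. Taken by the calculation's own measure, at the transition state of the propyl member, O6-C7 and C3-N8 are about equally far along.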